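What the forecaster had in hand was the pair of drawn structures, the list of bonds that change, and the question put to it; of energies, lengths or bond orders from the calculation it had nothing. The case is the addition `CC[C:9](C)=[N+:7]=[N-:4].[CH2:3]=[CH2:5]>>CC[C@:9]1(C)[N:7]=[N:4][CH2:5][CH2:3]1`, and partner A is `CC[C:9](C)=[N+:7]=[N-:4]`, which bears N4, N7 and C9, and partner B is `[CH2:3]=[CH2:5]`, which bears C3 and C5. In partner A, C9 bears a methyl and an ethyl group and is joined to N7, which is joined in turn to the terminal N4. In partner B, C3 and C5 are the two methylene ends of a double bond. As drawn, C9-C3 forms and N4-C5 forms, so a ring closes. The product ring holds five atoms, with N7 and N4 joined by a double bond inside it and C9 now carrying four carbon or nitrogen neighbours.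

The forecaster reasoned that both new bonds would be made in one transition state. It reasoned that the two alkyl groups on C9 should push electron density into the three-atom unit of partner A, and that the main electronic interaction should therefore run from C9 toward the alkene. The forecaster thought that the carbon-carbon contact would for that reason be the shorter of the two forming contacts. The forecaster argued that making a fully substituted carbon should carry a cost, and that this cost would keep the carbon-carbon distance from contracting very much and would add to the barrier. The forecaster judged that an alkene without any substituent should offer no help on its side, so that the climb from the complex was expected to be a demanding one. On the position of the saddle point the forecaster reasoned that long forming bonds and a strong release of energy should balance, a mistake since both point to an early transition state, and it concluded that the transition state would lie midway.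

Turning to the optimised saddle point, the geometry comes before anything else. The reacting atoms form a ring of five atoms there, and the path runs in one stage. The structure is characterised by a single imaginary frequency of 423i cm-1. For the carbon-carbon contact the optimised structure has C9-C3 measuring 2.24 Å at the transition state, against C9-C3 measuring 1.55 Å at the product end of the path. The blind forecast of 2.30 Å for C9-C3 at the transition state is 0.06 Å longer than the calculated value and counts as a hit. The nitrogen-carbon contact appears with N4-C5 measuring 2.31 Å, and the ring as finally closed has N4-C5 measuring 1.49 Å at the product end of the path. As to this second distance, the blind forecast of 2.42 Å for N4-C5 at the transition state is 0.11 Å longer than the calculated value and counts as a hit.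

The energies need a convention: unless something else is named, an energy here is an electronic energy at ωB97M-V/def2-TZVP on geometries from B3LYP-D3(BJ)/def2-SVP in the gas phase, and a barrier is counted from the complex of the two partners. For the climb out of the complex the calculation yields a barrier in electronic energy above the complex of the two partners at ωB97M-V/def2-TZVP//B3LYP-D3(BJ)/def2-SVP in the gas phase that comes to 13.4 kcal/mol. Concerning the height of the climb, the blind forecast of 24.0 kcal/mol for the barrier in electronic energy above the complex of the two partners at ωB97M-V/def2-TZVP//B3LYP-D3(BJ)/def2-SVP in the gas phase lies 10.6 kcal/mol over the calculated value. The other end of the path is reached with a reaction energy in electronic energy between the minima at the two ends of the path at ωB97M-V/def2-TZVP//B3LYP-D3(BJ)/def2-SVP in the gas phase that comes to -41.6 kcal/mol.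

What remains is how far the electronic reorganisation has gone at the saddle point. A definition is needed here: by bond order is meant the Wiberg bond order in the IAO basis, by charge the IAO charge, at B3LYP-D3(BJ)/def2-SVP. Between the fragments, partner A has given up 0.10 e of charge at the transition state. Of the forming bonds, C9-C3 has made 34% of its change in bond order at the transition state, and N4-C5 has made 29% of its change in bond order. The bonds already present in the partners show a C9-N7 bond order of 1.26, a C3-C5 bond order of 1.64 and an N7-N4 bond order of 2.27. The analysis assigns a synchronicity of 0.92 at the transition state, and on average the two forming bonds stand at 31% of their change in bond order at the transition state. With regard to where the saddle point lies along the path, the blind forecast that the transition state would be central does not hold: the saddle point is early.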